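What sits on and next to the reacting atoms can be read off the structures as drawn: `CC(=O)Oc1cccc([C:1]#[N+:2][S-:9])c1.C[CH:8]=[CH2:7]>>CC(=O)Oc1cccc([C:1]2=[N:2][S:9][CH2:7][C@@H:8]2C)c1`. The step drawn here, read from left to right, is a 1,3-dipolar cycloaddition of a nitrile sulfide to an alkene.

What makes up the nitrile sulfide? Its reacting part is a chain of three atoms, C1, N2 and S9. C1 is joined to N2 by a triple bond, and N2 to S9 by a single bond. N2 carries a formal positive charge and S9 a formal negative charge, and the molecule as a whole is neutral.

What stands on these three atoms? C1 bears a benzene ring and no hydrogen. That ring has one further substituent, an acetate ester bound through its single-bonded oxygen, meta to the ring carbon that bears C1. N2 has no substituent, and S9 has no bond other than the one to N2.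

What is the partner? It is propene, with C8 and C7 joined by a double bond. C8 carries one hydrogen and a methyl group. C7 is a methylene end with two hydrogens.

Which bonds change? Two bonds form: C1-C8 and S9-C7. C8-C7 drops to a single bond. C1-N2, drawn as a triple bond in the reactant, is drawn as a double bond in the product. No bond breaks.

What is new in the product? It holds a five-membered ring made of C1, N2, S9, C7 and C8. The formal charges on N2 and S9 are gone. C1 keeps its benzene ring, S9 now bears C7, and C8 is a stereocentre bearing the methyl group and one hydrogen.

Gas phase, electronic energies, barriers from the separated molecules; the geometries come from B3LYP-D3(BJ)/def2-SVP. The barrier of this step: 14.7 kcal/mol at B3LYP/def2-SVP; 5.4 kcal/mol at B3LYP-D3(BJ)/def2-SVP; the move, -9.3 kcal/mol. That move has a median of -9.6 kcal/mol in its class (453 steps computed alike) and runs from -11.5 kcal/mol to -7.5 kcal/mol in eight of ten: this step lies inside that span. For a next step of this class computed alike: add the class's median to the barrier at B3LYP/def2-SVP and allow for 2.1 kcal/mol: so near the sum came to the barrier at B3LYP-D3(BJ)/def2-SVP in eight of ten or more of these steps. On this step itself 14.7 kcal/mol with the median added gives 5.1 kcal/mol, 0.3 kcal/mol from the 5.4 kcal/mol at B3LYP-D3(BJ)/def2-SVP: within that allowance.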